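The question is how high the barrier of the step `C[Si:7](C)(C)[O:5]/[CH:2]=[CH:1]\[C:9](C(F)F)=[O:6]>>C[Si:7](C)(C)[O:6]/[C:9](C(F)F)=[CH:1]\[CH:2]=[O:5]` lies and what its transition state looks like.

Seeing the structures, the forecaster pictured a cyclic transition state in which both oxygens would hold the silicon at once. The step drawn here, read from left to right, is a 1,5-shift of a silyl group between the two oxygens of a silyl enol ether of a 1,3-dicarbonyl compound. In the drawing Si7 sits on O5, and O6 is the carbonyl oxygen on C9, which also carries the difluoromethyl group. O5-Si7 breaks and O6-Si7 forms. C1-C2 drops to a single bond and C9-C1 rises to a double bond. C2-O5 rises to a double bond and O6-C9 drops to a single bond, leaving C2 as an aldehyde carbon.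

The forecaster expected the silicon to sit between the two oxygens roughly symmetrically. Both contacts should be stretched beyond a normal single bond. They should also stay clearly short of a van der Waals contact. The forecaster reasoned that the breaking contact would be a little longer than the forming one because the product side should lie slightly uphill. For the barrier, the forecaster reasoned that the difluoromethyl group on C9 would pull electron density from O6. It argued that O6 would then be a weaker donor toward silicon, and that this would raise the barrier somewhat. It judged that silyl migrations over a conjugated framework should be thermally accessible, and that the withdrawing group should push the figure up. The transition state should be central, with the silicon roughly midway between the oxygens.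

The geometry comes next. The path starts with O5-Si7 at 1.73 Å at the reactant end of the path. The calculation then has O5-Si7 at 1.98 Å at the transition state. The forecast of 2.08 Å for O5-Si7 proved 0.10 Å too long, which counts as a hit. On the other oxygen, the optimised structure has O6-Si7 at 1.97 Å. The forecast of 2.02 Å for O6-Si7 proved 0.05 Å too long, which counts as a hit. O6-Si7 at the transition state, 1.97 Å, and O5-Si7, 1.98 Å, are about the same. The path ends with O6-Si7 at 1.73 Å at the product end of the path.

Now the height of the barrier. Unless something else is named, an energy here is an electronic energy at ωB97M-V/def2-TZVP on geometries from B3LYP-D3(BJ)/def2-SVP in the gas phase and a barrier is counted from the reactant at its lowest located minimum. As for the medium, going from the gas phase to the SMD (solvation model based on density) continuum model of acetonitrile at B3LYP-D3(BJ)/def2-SVP, in electronic energy, moves the barrier, counted from the reactant at its lowest located minimum, by 0.4 kcal/mol: the two values count as about the same. Likewise, going from the gas phase to the SMD (solvation model based on density) continuum model of toluene at B3LYP-D3(BJ)/def2-SVP, in electronic energy, moves the barrier, counted from the reactant at its lowest located minimum, by 0.1 kcal/mol: the two values count as about the same. Across the methods, keeping the structures of the saddle point and of the minima on both sides as B3LYP-D3(BJ)/def2-SVP gave them, the barrier in electronic energy above the reactant at its lowest located minimum in the gas phase is 12.5 kcal/mol at B3LYP-D3(BJ)/def2-SVP, 12.6 kcal/mol at B3LYP/6-31G(d), 11.9 kcal/mol at B3LYP-D3(BJ)/6-31G(d), 12.4 kcal/mol at PBE0-D3(BJ)/def2-TZVP and 12.6 kcal/mol at ωB97M-V/def2-TZVP. The blind forecast of 22.0 kcal/mol for the barrier in electronic energy above the reactant at its lowest located minimum at ωB97M-V/def2-TZVP//B3LYP-D3(BJ)/def2-SVP in the gas phase proved 9.4 kcal/mol too high.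

That leaves the look of the transition state. Here by bond order is meant the Wiberg bond order in the IAO basis, by charge the IAO charge, at B3LYP-D3(BJ)/def2-SVP. The two silicon contacts carry an O6-Si7 bond order of 0.42 at the transition state and an O5-Si7 bond order of 0.42. Within the carbon chain stand a C9-C1 bond order of 1.38 and a C1-C2 bond order of 1.35. The two carbon-oxygen bonds carry a C2-O5 bond order of 1.48 and an O6-C9 bond order of 1.42. For the oxygen that gives up the silicon, the path begins with O5 with a charge of -0.51 e at the reactant end of the path, and the saddle region has O5 with a charge of -0.44 e at the transition state. The silicon itself begins with Si7 with a charge of 1.29 e at the reactant end of the path and then shows Si7 with a charge of 1.25 e at the transition state. O6-Si7 stands at 61% of its change in bond order, and O5-Si7 stands at 39% of its change in bond order. The two forming and breaking bonds have made 50% of their change in bond order on average, and the calculation adds a synchronicity of 0.78 at the transition state. The blind forecast that the transition state would be central holds: the transition state is central.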